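Read from the drawing, the cyclopropyl member is `CC(C)/[CH:9]=[S+:6]/[O-:8].C1CC1[CH:7]=[CH2:5]>>CC(C)[C@@H:9]1[S:6][O:8][CH2:5][C@H:7]1C1CC1`. The three-atom unit C9, S6, O8 carries an isopropyl group on C9, a formal positive charge on S6 and a formal negative charge on O8. The alkene of the cyclopropyl member is `C=CC1CC1`. The 3-fluorophenyl member has `C=Cc1cccc(F)c1` in its place and is drawn as `CC(C)/[CH:9]=[S+:6]/[O-:8].Fc1cccc([CH:7]=[CH2:5])c1>>CC(C)[C@@H:9]1[S:6][O:8][CH2:5][C@H:7]1c1cccc(F)c1`. In both, C9-C7 forms and O8-C5 forms, and the ring that closes holds C9, S6, O8, C5 and C7, five atoms in all. C5 is the methylene end of the alkene and bears only hydrogens. C7 carries the one group that varies. The change sits directly on an atom that gains a bond, and both members are taken through the exo transition state.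

From these structures the forecaster expected the difference to come mainly from electronics at C7. It reasoned that a phenyl ring conjugated with the alkene would stabilize character developing at C7 by delocalization. It also expected the ring to raise the alkene frontier orbital toward the orbitals of the dipole. The meta fluorine should dull this only slightly. A cyclopropyl group might also stabilize an electron-deficient neighbour through its bent bonds, but it would need a bisected orientation and would raise the alkene orbital less. The phenyl-bearing alkene should give up part of its conjugation at C7, but the forecaster judged that cost to be outweighed. The forecaster expected the 3-fluorophenyl member to have the lower barrier and expected a definite gap between the two members.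

The level is ωB97M-V/def2-TZVP//B3LYP-D3(BJ)/def2-SVP in the gas phase and the energies are given in electronic energy, unless something else is named; a barrier is counted from the separated molecules. The blind forecast that the 3-fluorophenyl member would have the lower barrier holds: the barrier in electronic energy above the separated molecules at ωB97M-V/def2-TZVP//B3LYP-D3(BJ)/def2-SVP in the gas phase for the cyclopropyl member, 23.4 kcal/mol, is higher than that for the 3-fluorophenyl member, 18.7 kcal/mol. On the size of the gap, the blind forecast of 2.0 kcal/mol for the gap by which the 3-fluorophenyl member would lie below the other, both barriers taken in electronic energy above the separated molecules at ωB97M-V/def2-TZVP//B3LYP-D3(BJ)/def2-SVP in the gas phase, came out 2.7 kcal/mol too small. Between the two members, the barrier in electronic energy above the separated molecules at ωB97M-V/def2-TZVP//B3LYP-D3(BJ)/def2-SVP in the gas phase of the 3-fluorophenyl member lies 4.7 kcal/mol below that of the cyclopropyl member.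

Now the transition states. The group stands on C7. The next bond to ask about is C9-C7. C9-C7 at the transition state of the 3-fluorophenyl member, 2.33 Å, is longer than that bond at the transition state of the cyclopropyl member, 2.26 Å. At the methylene end of the alkene, O8-C5 at the transition state of the 3-fluorophenyl member, 2.01 Å, is shorter than that bond at the transition state of the cyclopropyl member, 2.11 Å. By bond order is meant the Wiberg bond order in the IAO basis, at B3LYP-D3(BJ)/def2-SVP. In terms of bond order, the mean share of their change in bond order that the two forming bonds have made at the transition state of the cyclopropyl member, 37%, and that at the transition state of the 3-fluorophenyl member, 38%, are about the same. The transition state is early in both members. Within the cyclopropyl member, at the transition state of the cyclopropyl member, C9-C7 and O8-C5 are about equally far along. For how evenly the two bonds change, the synchronicity at the transition state of the 3-fluorophenyl member, 0.89, is smaller than that at the transition state of the cyclopropyl member, 0.98. The step ends in the closed ring, and the reaction energy in electronic energy between the separate, relaxed molecules of the two sides at ωB97M-V/def2-TZVP//B3LYP-D3(BJ)/def2-SVP in the gas phase for the 3-fluorophenyl member, -33.6 kcal/mol, is higher than that for the cyclopropyl member, -35.2 kcal/mol.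

Does the C9-C7 distance at the transition state go along with the barrier here?

In this pair the lower barrier in electronic energy above the separated molecules at ωB97M-V/def2-TZVP//B3LYP-D3(BJ)/def2-SVP in the gas phase goes with the longer C9-C7 distance at the transition state.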